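`C/[N+:3]([CH2-:4])=[CH:5]\C.COC(=O)C[C:2]#[C:6]C`

Two bonds have to be made in this step, C5-C6 and C4-C2, and none is drawn as breaking, as the labelled reaction shows: `C/[N+:3]([CH2-:4])=[CH:5]\C.COC(=O)C[C:2]#[C:6]C>>COC(=O)C[C:2]1=[C:6](C)[C@@H:5](C)[N:3](C)[CH2:4]1`. As drawn, from left to right, this step is a 1,3-dipolar cycloaddition of an azomethine ylide to an alkyne. In the ylide, `C/[N+:3]([CH2-:4])=[CH:5]\C`, N3 carries the formal positive charge and a methyl group. It is bonded to C4, a methylene end with the formal negative charge, and by a double bond to C5, which bears a methyl group and one hydrogen. In the alkyne, `COC(=O)C[C:2]#[C:6]C`, C2 and C6 are the two ends of the triple bond: C6 bears a methyl group, and C2 bears the methylene group that links it to the ester group. C4 and C5 flank N3, and C2 and C6 are joined to each other, so each new bond links one end of the ylide with one end of the triple bond.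

In the product, `COC(=O)C[C:2]1=[C:6](C)[C@@H:5](C)[N:3](C)[CH2:4]1`, C4 is joined to C2 and C5 to C6, so a ring closes through N3. The ring as drawn has five members, one of them nitrogen. C5-N3 drops to a single bond, and the formal charges on N3 and C4 are gone. C6-C2 is drawn as a double bond in the ring, with the ester side chain on C2 and the methyl group on C6.

The drawings leave open the energies along the way and the distances at which the new bonds take shape. The setting, unless another is named: electronic energy, B3LYP-D3(BJ)/def2-SVP, the gas phase, with a barrier measured from the complex of the two partners. By bond order is meant the Wiberg bond order in the IAO basis. The path runs in one stage. The atoms to look at are C5 and C6 on one side, C4 and C2 on the other. At 1% of the stretch of the path in which the bonds change, the electronic energy at B3LYP-D3(BJ)/def2-SVP in the gas phase is 2.0 kcal/mol above the complex of the two partners, with C5-C6 at 2.83 Å (bond order 0.06), C4-C2 at 2.80 Å (0.07).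

Where does the transition state lie? The transition state comes at 26% of the stretch of the path in which the bonds change. How high is the barrier to it? The climb comes out as a 3.7 kcal/mol barrier in electronic energy above the complex of the two partners at B3LYP-D3(BJ)/def2-SVP in the gas phase. Beside it stands a 4.5 kcal/mol barrier in electronic energy above the complex of the two partners at ωB97M-V/def2-TZVP//B3LYP-D3(BJ)/def2-SVP in the gas phase. How far have the bond changes come at the transition state? Judged by how far the bond changes have come at the transition state, 18% on average (under 40% early, over 60% late), the transition state is early; the per cent of the stretch says where it lies on the way, which is another measure.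

And where do the atom pairs C5 with C6 and C4 with C2 stand past the transition state? At 74% of the stretch of the path in which the bonds change, the electronic energy at B3LYP-D3(BJ)/def2-SVP in the gas phase is 26.9 kcal/mol below the complex of the two partners, with C5-C6 at 1.98 Å (bond order 0.73), C4-C2 at 1.87 Å (0.79). The point at 74% of that stretch is not the path's end: its energy stands 48.8 kcal/mol above the minimum at the product end of the path. The step has a reaction energy that comes to -75.7 kcal/mol in electronic energy between the minima at the two ends of the path at B3LYP-D3(BJ)/def2-SVP in the gas phase.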